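The enol `C/[CH:1]=[CH:2]\[OH:6]` carries a methyl group on C1 and a hydroxyl group on C2; the hydroxyl oxygen is O6 and its hydrogen is H6. The partner `[CH2:8]=[NH:5]` is an imine, a methylene carbon C8 doubly bonded to the nitrogen N5, which bears one hydrogen. The product `[CH3:8][NH:5][CH:1](C)[CH:2]=[O:6]` is an aldehyde with a methylamino group on the carbon next to the carbonyl group. Comparing the drawings gives the list of changes. C1-N5 forms and C8-H6 forms, while O6-H6 breaks. C2-O6 rises to a double bond, C1-C2 drops to a single bond, and C8-N5 drops to a single bond. The reacting atoms C1, C2, O6, H6, C8 and N5 form a ring of six atoms at the transition state.

From the structures one would expect an awkward pairing of ends. The forecaster reasoned that the enol carbon would more naturally seek the imine carbon, whereas here it has to bond to nitrogen. It reasoned likewise that the hydroxyl hydrogen would at the outset turn toward nitrogen, so that it should have to swing round to reach carbon. The forecaster concluded that these mismatches should make the barrier greater than that of a well-matched reaction of this type. On timing, the forecaster pictured the carbon-nitrogen bond being made first, and it thought that the hydrogen would be released only afterwards. Of the two bonds to hydrogen, the bond to oxygen was expected to loosen before the contact with carbon tightens. The forecaster judged that the transition state should be central, and it thought that a separate hydrogen-transfer phase beyond it would give the path two stages.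

Two conventions are needed to follow the path: barriers are counted from the complex of the two partners; unless something else is named they are given in electronic energy, in the gas phase, at B3LYP-D3(BJ)/def2-SVP, and the bond orders are of Wiberg's kind, in the IAO basis. The place to begin is the reactant end, where the question is how H6 stands between O6 and C8 and how distant N5 is from C1: at 3% of the stretch of the path in which the bonds change the electronic energy at B3LYP-D3(BJ)/def2-SVP in the gas phase is 15.6 kcal/mol above the complex of the two partners, with C8-H6 at 1.89 Å (bond order 0.06), C1-N5 at 2.52 Å (0.05), O6-H6 at 0.98 Å (0.80). The next thing to look at is the top of the profile, again with the hydrogen between its two neighbours and the gap between C1 and N5 in view: at 41% of that stretch the energy is 35.4 kcal/mol, with C8-H6 at 1.33 Å (bond order 0.47), C1-N5 at 2.20 Å (0.38), O6-H6 at 1.27 Å (0.40). The guess that the carbon-nitrogen bond would be made before the hydrogen is released does not hold: here C8-H6 is ahead of C1-N5 in bond order. Where on the path is the saddle point? The transition state comes at 41% of the stretch of the path in which the bonds change. As for its character, the blind forecast that the transition state would be central holds: judged by how far the bond changes have come, the transition state is central. For the two bonds to H6, O6-H6 and C8-H6 are about equally far along at the transition state. Concerning their sequence, the blind forecast that O6-H6 would change before C8-H6 along the path stays open: the calculation does not settle it. The forecast that the path would run in two stages does not hold: along the path the bonds change in one stage.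

What remains is the height of the climb. The path's own level yields a 35.4 kcal/mol barrier in electronic energy above the complex of the two partners at B3LYP-D3(BJ)/def2-SVP in the gas phase. A single-point energy on the same geometries gives a 43.0 kcal/mol barrier in electronic energy above the complex of the two partners at ωB97M-V/def2-TZVP//B3LYP-D3(BJ)/def2-SVP in the gas phase. On the height, the blind forecast of 32.0 kcal/mol for the barrier in electronic energy above the complex of the two partners at B3LYP-D3(BJ)/def2-SVP in the gas phase came out 3.4 kcal/mol too low.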